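`C[C:1](C)=[NH:5].C=C[CH:2]([CH:4]=O)[NH2:8]`

Two bonds have to form, C1-C4 and N5-H8, and two have to break, C4-C2 and H8-N8, in `C[C:1](C)=[NH:5].C=C[CH:2]([CH:4]=O)[NH2:8]>>[H]/[N:8]=[CH:2]/C=C.C[C:1](C)([NH2:5])[CH:4]=O`. In `C[C:1](C)=[NH:5]`, C1 carries two methyl groups and a double bond to N5. In `C=C[CH:2]([NH2:8])[CH:4]=O`, C2 carries a vinyl group, the nitrogen N8 with its hydrogen H8, and the aldehyde carbon C4. Reading across the arrow, the aldehyde group on C4 has to pass from C2 to C1, and H8 has to pass from N8 to N5. C2-N8 rises to a double bond and C1-N5 drops to a single bond. At the transition state the reacting atoms form a ring of six atoms: C1, N5, H8, N8, C2 and C4.

The drawing settles that much and no more. Where on the path does the transition state lie? How high is it? Do the bonds change together, or one after the other?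

Before any answer, the terms have to be fixed. What follows is electronic energy at B3LYP-D3(BJ)/def2-SVP in the gas phase wherever nothing else is named, with each barrier counted from the complex of the two partners. In the same way, bond orders are Wiberg bond orders in the IAO basis and charges are IAO charges.

What has to be known near the reactant end of the stretch in which the bonds change? How long each of the four bonds is, how much bond order it has, and what the energy is. 1% into the stretch of the path in which the bonds change, the electronic energy at B3LYP-D3(BJ)/def2-SVP in the gas phase stands at 15.3 kcal/mol above the complex of the two partners; C1-C4 is 2.65 Å long (bond order 0.02), N5-H8 is 1.74 Å long (0.11), C4-C2 is 1.62 Å long (0.89), H8-N8 is 1.03 Å long (0.81).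

The saddle point comes next. Where does it lie? The transition state comes at 42% of the stretch of the path in which the bonds change, and judged by how far the bond changes have come, the transition state is central. How much energy does it demand? Reaching it takes a barrier in electronic energy above the complex of the two partners at B3LYP-D3(BJ)/def2-SVP in the gas phase that comes to 57.1 kcal/mol. Beside it stands a barrier in electronic energy above the complex of the two partners at ωB97M-V/def2-TZVP//B3LYP-D3(BJ)/def2-SVP in the gas phase that comes to 68.0 kcal/mol.

A height alone says nothing about the atoms, so the sceptic asks how far each bond has come there. At the transition state, H8-N8 and N5-H8 are about equally far along. The carbon-carbon bonds need a check of their own: H8-N8 is further along than C4-C2 at the transition state, and C4-C2 is further along than C1-C4 at the transition state.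

One more point of the path has to be inspected. To which nitrogen does H8 belong there, and what has become of the two carbon-carbon bonds? 50% into the stretch of the path in which the bonds change, the electronic energy at B3LYP-D3(BJ)/def2-SVP in the gas phase stands at 55.0 kcal/mol above the complex of the two partners; C1-C4 is 2.23 Å long (bond order 0.39), N5-H8 is 1.05 Å long (0.75), C4-C2 is 2.11 Å long (0.28), H8-N8 is 1.68 Å long (0.15). The point at 50% of that stretch is not the path's end: its energy stands 50.6 kcal/mol above the minimum at the product end of the path. The step has a reaction energy of 4.4 kcal/mol in electronic energy between the minima at the two ends of the path at B3LYP-D3(BJ)/def2-SVP in the gas phase.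

What, then, of the sequence: together, or one after the other? Along the path the bonds change in one stage. What of the hydrogen's two bonds? Along the path H8-N8 and N5-H8 change together. And the new carbon-carbon bond, measured against them? Along the path N5-H8 changes before C1-C4, and along the path C1-C4 lags behind H8-N8.

A careful reader will want positions as well as a sequence. Where on the stretch do these changes fall? N5-H8 reaches half of its change at 35% of the stretch of the path in which the bonds change, and H8-N8 reaches half of its change at 35% of that stretch. C1-C4 reaches half of its change at 56% of that stretch.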